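Let us put it on the board: `C[C@@H:5](c1ncco1)[OH:1].CC/[CH:8]=[N:3]/C>>C[C:5](c1ncco1)=[O:1].CC[CH2:8][NH:3]C`. We read the groups first. C5 carries a methyl group, the oxazolyl ring, O1 and H5, and H1 sits on O1. In the other partner, C8 carries an ethyl chain and is joined by a double bond to N3, and N3 carries a methyl group. As drawn, from left to right, this step is an uncatalysed transfer of two hydrogens from an alcohol to an imine. Two bonds form and two break: H5-C8 and H1-N3 form, H5-C5 and O1-H1 break. Between the heavy atoms, C5-O1 rises to a double bond and C8-N3 drops to a single bond.

What should we make of this from the drawing alone? The forecaster argued that a hydride transfer between neutral partners should be expensive without a catalyst. The forecaster reasoned that the methyl group on C5 would help to loosen H5. It reasoned that the oxazolyl ring would pull density away from C5 and make H5 less willing to leave. The forecaster judged the imine an ordinary acceptor with no activating group. On the timing, the forecaster reasoned that the basic imine nitrogen and the acidic hydroxyl proton would let H1 run ahead on its way from O1 to N3. The forecaster expected O1-H1 to break ahead of H5-C5. It reasoned that O1 would then push electron density toward C5 and that H5 would depart. The forecaster expected the transition state to be central. The forecaster pictured one concerted passage with no hidden intermediate.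

Now we walk the path. For this walk, energies are given in electronic energy at B3LYP-D3(BJ)/def2-SVP in the gas phase and a barrier is counted from the complex of the two partners, unless something else is named. We also agree that by bond order is meant the Wiberg bond order in the IAO basis, by charge the IAO charge. Take H1 and H5 on their way across: the point at 4% of the stretch of the path in which the bonds change has an electronic energy at B3LYP-D3(BJ)/def2-SVP in the gas phase of 17.9 kcal/mol above the complex of the two partners, with 1.83 Å for H5-C8 (bond order 0.06), 1.59 Å for H1-N3 (0.17), 1.10 Å for H5-C5 (0.85), 1.00 Å for O1-H1 (0.70).

Where along this stretch does the transition state lie? The transition state is reached at 44% of the stretch of the path in which the bonds change. As for its place by the bonds, the blind forecast that the transition state would be central holds: early or late is judged here by the bond orders: on average the four forming and breaking bonds have come 52% of their way at the transition state (early under 40%, late over 60%), which makes it central; the place on the way, in per cent of the stretch, is a second measure.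

How high is it? The calculation gives a barrier of 38.5 kcal/mol at ωB97M-V/def2-TZVP//B3LYP-D3(BJ)/def2-SVP in the gas phase, in electronic energy, above the complex of the two partners. Beside it stands a barrier of 32.6 kcal/mol at B3LYP-D3(BJ)/def2-SVP in the gas phase, in electronic energy, above the complex of the two partners. The blind forecast of 34.0 kcal/mol for the barrier in electronic energy above the complex of the two partners at B3LYP-D3(BJ)/def2-SVP in the gas phase proved 1.4 kcal/mol too high, which counts as a hit.

Do the bonds change together or one after the other? The blind forecast that the path would run in one stage holds: along the path the bonds change in one stage. On the sequence at O1 and C5, the forecast that O1-H1 would change before H5-C5 along the path holds: along the path O1-H1 changes before H5-C5. Now the two bonds at H1: O1-H1 reaches half of its change at 34% of the stretch of the path in which the bonds change, and H1-N3 reaches half of its change at 34% of that stretch. Around H5, H5-C5 reaches half of its change at 51% of that stretch, and H5-C8 reaches half of its change at 52% of that stretch. Across the two hydrogens, along the path H1-N3 changes before H5-C5.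

We move on to C8 and N3: the point at 96% of the stretch of the path in which the bonds change has an electronic energy at B3LYP-D3(BJ)/def2-SVP in the gas phase of 13.6 kcal/mol above the complex of the two partners, with 1.12 Å for H5-C8 (bond order 0.86), 1.02 Å for H1-N3 (0.86), 1.95 Å for H5-C5 (0.06), 1.85 Å for O1-H1 (0.05). The point at 96% of that stretch is not the path's end: its energy stands 13.0 kcal/mol above the minimum at the product end of the path. The step as a whole carries a reaction energy of 0.6 kcal/mol at B3LYP-D3(BJ)/def2-SVP in the gas phase, in electronic energy, between the minima at the two ends of the path.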